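`CN(C)C(=O)[C:2]1=[C:8](Cl)[CH2:5][N:1]=[N:9][CH2:6]1`

Note to self, read off the drawing: a chlorine on C8, the dimethylamide group on C2, and a methylene carbon at each of C5 and C6, in the reaction `CN(C)C(=O)[C:2]1=[C:8](Cl)[CH2:5][N:1]=[N:9][CH2:6]1>>CN(C)C(=O)[C:2]([C:8](Cl)=[CH2:5])=[CH2:6].[N:1]#[N:9]`. As drawn, from left to right, this step is a retro-Diels-Alder loss of dinitrogen from a 3,6-dihydropyridazine to a diene. The left side is one molecule, `CN(C)C(=O)[C:2]1=[C:8](Cl)[CH2:5][N:1]=[N:9][CH2:6]1`: a six-membered ring in which two nitrogens are joined by a double bond. The right side has two molecules, the open-chain diene `[CH2:5]=[C:8](Cl)[C:2](=[CH2:6])C(=O)N(C)C` and dinitrogen `[N:1]#[N:9]`. Two ring bonds break: C5-N1 is lost, and C6-N9 is lost in the same step. That takes both nitrogens out as one molecule and opens the ring. No new pair of atoms is joined anywhere in the drawing; what is new on the right lies in the bond orders between atoms already bonded. C5-C8 rises to a double bond, C2-C6 rises to a double bond, and C8-C2 drops to a single bond, the link between the two new double bonds. N9-N1 is drawn double on the left and triple in dinitrogen. The four carbons C5, C8, C2 and C6 make up the diene chain: C8 and C2 are its inner carbons, the ones carrying the chlorine and the dimethylamide group, and C5 and C6 are its methylene ends. The class is one in which one molecule becomes two; for both reaction energies the reactant side's energy is taken off the product side's: a difference between the separate, relaxed molecules of the two sides; everything here is at B3LYP-D3(BJ)/def2-SVP in the gas phase, the geometries and harmonic frequencies too; free energies are for ideal gases at 298.15 K, each species at 1 atm. The electronic reaction energy of this step, -29.0 kcal/mol, becomes -44.2 kcal/mol in free energy: the correction amounts to -15.2 kcal/mol. -12.5 kcal/mol is the entropy term by itself: splitting one molecule into two trades vibration for translation and rotation; zero-point energy and thermal enthalpy make up the other -2.7 kcal/mol of the correction. Whatever the class, over 8,144 computed steps in which one molecule becomes two, the largest with 24 non-hydrogen atoms, the median of the corrections is -15.1 kcal/mol and four in five fall between -17.1 kcal/mol and -13.3 kcal/mol; where no class is known, take 15.1 kcal/mol off the electronic reaction energy and keep a margin of 2.0 kcal/mol. That margin comes from the steps counted, most of which lose a small molecule, and does not hold for every class: many steps that split a molecule take off about 18 kcal/mol. In this class by itself 345 steps are counted: a median correction of -14.8 kcal/mol, with four in five from -15.4 kcal/mol to -14.1 kcal/mol; this step's own correction lies inside that range. On a further step of the class the estimate of the reaction energy in free energy is its electronic reaction energy less 14.8 kcal/mol, give or take 0.7 kcal/mol, that range's farthest reach from its median; neither margin says how accurate a reaction energy is at this level: each measures the spread of the correction. On this step the coarser rule gives -44.1 kcal/mol against -44.2 kcal/mol computed: 0.1 kcal/mol apart, inside the coarser rule's margin of 2.0 kcal/mol. Worked with the class's median, -29.0 kcal/mol less 14.8 kcal/mol comes to -43.8 kcal/mol, 0.4 kcal/mol from the computed -44.2 kcal/mol, inside the class's margin of 0.7 kcal/mol; the nearer estimate is the coarser one. B3LYP-D3(BJ)/def2-SVP puts this step's electronic reaction energy too high: on the same geometries ωB97M-V/def2-TZVP gives -35.2 kcal/mol.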